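`CO[C:1]1=[C:3](c2ccccn2)[CH2:6][N:8]=[N:5][CH2:9]1>>CO[C:1]([C:3](c1ccccn1)=[CH2:6])=[CH2:9].[N:8]#[N:5]`

`CO[C:1]1=[C:3]([Si](C)(C)C)[CH2:6][N:8]=[N:5][CH2:9]1>>CO[C:1]([C:3]([Si](C)(C)C)=[CH2:6])=[CH2:9].[N:8]#[N:5]`

Taken from left to right as drawn, the one reaction is a retro-Diels-Alder loss of dinitrogen from a 3,6-dihydropyridazine to a diene and so is the other.

The single change between the two structures is the group on C3: a 2-pyridyl group in the 2-pyridyl member, bound through the ring carbon next to the pyridine nitrogen, and a trimethylsilyl group in the trimethylsilyl member, bound through silicon. The left-hand side of each reaction is one molecule with a six-membered ring that holds two neighbouring nitrogen atoms. This ring runs C1, C3, C6, N8, N5, C9 and back to C1, with a methoxy group on C1 and with C6 and C9 as methylene carbons. The right-hand side is two molecules: dinitrogen, made of N8 and N5, and an open-chain diene with C6 and C9 as its methylene ends. The same bonds change in both members. C6-N8 and C9-N5 break, which opens the ring. C6-C3 rises to a double bond, C1-C9 rises to a double bond, and C3-C1 drops to a single bond. N5-N8 rises to a triple bond. On the left-hand side the changed group stands on C3, an atom whose bonds change, and C3 is next to C6, one end of C6-N8. On the right-hand side the group stands on C3 of the diene, between C6 and C1.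

The structures of reactants and products were optimised once, at B3LYP-D3(BJ)/def2-SVP, and their harmonic frequencies come from that level too; both reaction energies are defined alike: the difference between the separate, relaxed molecules of the two sides, with the left-hand side subtracted; which member has the lower, that is the more negative, reaction energy is said only for differences above 1.0 kcal/mol; the four reaction energies are computed at B3LYP-D3(BJ)/def2-SVP for the gas phase; the conditions behind a free energy are an ideal gas at 1 atm for each molecule, and 298.15 K; both reactions split one molecule into two; the entropy gained with the new free motion enters only the free energy, with a minus sign. In electronic energy, -30.1 kcal/mol is computed as the reaction energy of the 2-pyridyl member, -31.8 kcal/mol as that of the trimethylsilyl member: the trimethylsilyl member is lower in reaction energy by 1.7 kcal/mol. The reaction energies in free energy are -44.3 kcal/mol (the 2-pyridyl member) and -45.9 kcal/mol (the trimethylsilyl member); the difference comes to 1.6 kcal/mol, and the lower value belongs to the trimethylsilyl member. Run the trimethylsilyl member's reaction forwards and the 2-pyridyl member's backwards, on paper: the energy of that exchange is the trimethylsilyl member's reaction energy less the 2-pyridyl member's. From electronic energy to free energy, -14.2 kcal/mol is the shift of the 2-pyridyl member's reaction energy and -14.1 kcal/mol that of the trimethylsilyl member's; the difference between the two changes by 0.1 kcal/mol, from -1.7 kcal/mol to -1.6 kcal/mol. From 253 reactions of this class 315 pairs were formed and counted: the median shift of a reaction energy is 14.8 kcal/mol in size, the median change of a difference 0.4 kcal/mol; eight in ten differences change by 0.8 kcal/mol or less; 240 pairs can be ranked in electronic energy, and in free energy the ranking is unchanged in 216, reversed in none and lost, as too close, in 24; this pair is part of that count. If the pair is a new one of this class, the difference in electronic energy is kept as the estimate in free energy, with 0.8 kcal/mol either way covering eight cases out of ten; of the 240 ranked pairs the ranking survives in 216; for a single reaction energy the median shift is 14.8 kcal/mol, two times the difference's 0.4 kcal/mol or more; the counts compare one setting with the other and give no verdict on the harmonic treatment. Carried over unchanged, this pair's difference would be off by 0.1 kcal/mol, within the 0.8 kcal/mol allowed; in electronic energy as in free energy, the lower reaction energy belongs to the trimethylsilyl member.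

How often such an estimate holds was counted on some computed cases of the class; for further cases it may hold less often.

The electronic reaction energies are better taken from ωB97M-V/def2-TZVP, which on the same geometries gives -38.1 kcal/mol for the 2-pyridyl member and -37.7 kcal/mol for the trimethylsilyl member. By those values the two reaction energies are too close to rank. In free energy, by the same corrections as above, they become -52.3 kcal/mol for the 2-pyridyl member and -51.8 kcal/mol for the trimethylsilyl member, so there the two reaction energies are too close to rank.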